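In `Br[C:8]#[N+:6][O-:7].CO/[CH:2]=[CH:9]/C=O>>CO[C@H:2]1[O:7][N:6]=[C:8](Br)[C@@H:9]1C=O`, bromine sits on C8 of the nitrile oxide, a methoxy group on C2 of the alkene and a formyl group on C9. The step drawn here, read from left to right, is a 1,3-dipolar cycloaddition of a nitrile oxide to an alkene. The nitrile oxide `[O-:7][N+:6]#[C:8]Br` is a chain of four heavy atoms: bromine, C8, N6 and O7. C8 is triple-bonded to N6, N6 is singly bonded to O7, and the formal charges are positive on N6 and negative on O7. The alkene `CO/[CH:2]=[CH:9]/C=O` has a double bond between C2 and C9, and each of these carbons bears one hydrogen. The methoxy group is attached to C2 through its oxygen, and the formyl group is attached to C9 through its carbon. The two groups are drawn trans across the double bond. Two bonds form: C8-C9 links the carbon end of the nitrile oxide to the carbon bearing the formyl group, and O7-C2 links its oxygen end to the carbon bearing the methoxy group. C9-C2 drops to a single bond. C8-N6, a triple bond in the nitrile oxide, is drawn as a double bond in the product. At the saddle point the reacting atoms form a ring of five atoms, and the formyl group's C=O is s-cis to the reacting C9-C2 double bond. The product `CO[C@H:2]1[O:7][N:6]=[C:8](Br)[C@@H:9]1C=O` holds a new five-membered ring in which O7 and N6 are neighbours. In it C8 bears bromine, C9 bears the formyl group and one hydrogen, and C2 bears the methoxy group, O7 and one hydrogen. C2 and C9 are drawn as stereocentres, and the product carries no formal charges. On geometries from B3LYP-D3(BJ)/def2-SVP throughout: electronic energies in the gas phase, with barriers from the separated molecules. Between B3LYP-D3(BJ)/def2-SVP and B3LYP-D3(BJ)/def2-TZVP this step's barrier moves by +2.8 kcal/mol: from 5.7 kcal/mol to 8.5 kcal/mol. Of its class 1,455 steps are computed alike: for them that move has a median of +2.9 kcal/mol, and eight of ten lie between +2.1 kcal/mol and +4.0 kcal/mol: this step lies inside that span. Add the class's median to a barrier at B3LYP-D3(BJ)/def2-SVP: in eight of ten or more of these steps the sum lay within 1.1 kcal/mol of the barrier at B3LYP-D3(BJ)/def2-TZVP; on a next step of the class allow for as much. On this step itself 5.7 kcal/mol with the median added gives 8.6 kcal/mol, 0.1 kcal/mol from the 8.5 kcal/mol at B3LYP-D3(BJ)/def2-TZVP: within that allowance; taken as it is, the barrier at B3LYP-D3(BJ)/def2-SVP misses that at B3LYP-D3(BJ)/def2-TZVP by 2.8 kcal/mol; this step is itself among the 1,455 steps counted.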